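Notes on this step, for later. Read the first molecule, `COC(=O)[C:7]#[N+:8][N-:4]C`, from the ester end: C7 carries the methyl ester group through its carbonyl carbon, and as drawn C7 is triple-bonded to N8. N8 holds the formal plus charge. N4 sits next to N8, holds the formal minus charge and carries one methyl group. C7 has no hydrogen on it. The second molecule, `C[C:9]#[C:5]CO`, is a short chain: C9 and C5 are the two carbons of the triple bond, C9 carries a methyl group and C5 a hydroxymethyl group. Neither carbon of that triple bond has a hydrogen either.

The whole reaction as drawn: `COC(=O)[C:7]#[N+:8][N-:4]C.C[C:9]#[C:5]CO>>COC(=O)[c:7]1[n:8][n:4](C)[c:5](CO)[c:9]1C`. Two bonds form, C7-C9 and N4-C5. The product is a five-membered ring with two neighbouring nitrogens and three carbons. Reading round it, C7 with the ester group is joined to C9 with its methyl group, and C5 with the hydroxymethyl group is joined to N4 with its methyl group. The hydroxyl group stays as it is in the drawn product.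

As drawn, from left to right, this step is a 1,3-dipolar cycloaddition of a nitrile imine to an alkyne.

On the bonds, bond orders are Wiberg bond orders in the IAO basis. For the energies, unless something else is named, an energy here is an electronic energy at B3LYP-D3(BJ)/def2-SVP in the gas phase and a barrier is counted from the complex of the two partners. The atoms to watch are the two pairs, C7 with C9 and N4 with C5: once 2% of the stretch of the path in which the bonds change lies behind, the electronic energy at B3LYP-D3(BJ)/def2-SVP in the gas phase has come to 9.5 kcal/mol above the complex of the two partners; C7-C9 measures 2.53 Å (bond order 0.09), N4-C5 measures 2.71 Å (0.06).

How high is the top of the path? The calculation gives a 12.4 kcal/mol barrier at B3LYP-D3(BJ)/def2-SVP in the gas phase, in electronic energy, above the complex of the two partners, and right beside it stands a 14.2 kcal/mol barrier at ωB97M-V/def2-TZVP//B3LYP-D3(BJ)/def2-SVP in the gas phase, in electronic energy, above the complex of the two partners.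

Where on the path does that top lie? The transition state is reached at 19% of the stretch of the path in which the bonds change.

Early or late, going by the forming bonds? Early or late is judged here by the bond orders: on average the two forming bonds have come 16% of their way at the transition state (early under 40%, late over 60%), which makes it early; the place on the way, in per cent of the stretch, is a second measure.

Do C7-C9 and N4-C5 change in step or one after the other? Along the path C7-C9 changes before N4-C5. C7-C9 is half changed at 41% of the stretch of the path in which the bonds change, and N4-C5 is half changed at 58% of that stretch. Along the path the bonds change in one stage.

Back at the atoms C7, C9, N4 and C5, once 98% of the stretch of the path in which the bonds change lies behind, the electronic energy at B3LYP-D3(BJ)/def2-SVP in the gas phase has come to 78.2 kcal/mol below the complex of the two partners; C7-C9 measures 1.45 Å (bond order 1.21), N4-C5 measures 1.47 Å (1.12).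

The path goes on beyond the point at 98% of that stretch: the energy there is still 24.4 kcal/mol above the minimum at the product end of the path. For the step as a whole, the calculation has a -102.6 kcal/mol reaction energy at B3LYP-D3(BJ)/def2-SVP in the gas phase, in electronic energy, between the minima at the two ends of the path.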